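`C[c:3]1[o:7][cH:5]c([NH2:8])[cH:6]1`

The forecaster reasoned that this is an internal substitution on a furan. It pictured the amino nitrogen N8 swinging over to the neighbouring ring carbon C5 and pushing out the ring oxygen O7.

The drawn structures set the task. The starting material `C[c:3]1[o:7][cH:5]c([NH2:8])[cH:6]1` is a five-membered ring with a methyl group on C3 and an amino group on the carbon next to C5. The product `C[C:3]([O-:7])=[CH:6]C1=[CH:5][NH2+:8]1` is an open chain that ends in a three-membered ring. The N8-C5 bond forms. The C5-O7 bond breaks. In the product N8 carries two hydrogens and a formal positive charge, and O7 carries a formal negative charge.

From these structures the forecaster expected a very costly step. It reasoned that the furan would have to give up its delocalization. It argued that a three-membered ring with a double bond inside it should be very costly to make. It thought that the separated charges would find nothing to steady them in the gas phase, and that neither the methyl group nor the amino group could offer relief. The forecaster concluded that the product should lie far above the reactant, so the transition state should come late and look like the product. It therefore expected the carbon-oxygen bond to be long already at the saddle point, and it expected the nitrogen-carbon bond to be close to made.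

Now the geometry of the saddle point. The reacting atoms form a ring of six atoms there, and the calculation gives lengths of 1.89 Å for N8-C5 and 2.51 Å for C5-O7 at the transition state. For scale, the calculation gives C5-O7 measuring 1.37 Å at the reactant end of the path and N8-C5 measuring 1.52 Å at the product end of the path.

How far has each bond gone? Here by bond order is meant the Wiberg bond order in the IAO basis, by charge the IAO charge, at B3LYP-D3(BJ)/def2-SVP. The calculation finds that C5-O7 stands at 89% of its change in bond order at the transition state, while N8-C5 stands at 54% of its change in bond order. On the sequence, along the path N8-C5 lags behind C5-O7, and the path runs in one stage. The oxygen takes on charge along the way: the calculation gives O7 with a charge of -0.25 e at the reactant end of the path and O7 with a charge of -0.46 e at the transition state.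

Next comes the cost. For the energies, what follows is electronic energy at ωB97M-V/def2-TZVP on geometries from B3LYP-D3(BJ)/def2-SVP in the gas phase wherever nothing else is named, with each barrier counted from the minimum at the reactant end of the path. The calculation gives a reaction energy of 71.9 kcal/mol in electronic energy between the minima at the two ends of the path at ωB97M-V/def2-TZVP//B3LYP-D3(BJ)/def2-SVP in the gas phase. For the climb itself, the calculation finds that the same saddle point gives a barrier in electronic energy above the minimum at the reactant end of the path in the gas phase of 78.6 kcal/mol at B3LYP-D3(BJ)/def2-SVP, 81.6 kcal/mol at M06-2X/def2-TZVP and 78.7 kcal/mol at ωB97M-V/def2-TZVP.

The guesses can now be taken one at a time. On the position of the saddle point: the blind forecast that the transition state would be late holds: this is a late transition state. On the new bond to nitrogen: the blind forecast of 1.70 Å for N8-C5 at the transition state came out 0.19 Å too short. On the bond to the leaving oxygen: the forecast of 2.00 Å for C5-O7 came out 0.51 Å too short. On the height of the climb: the blind forecast of 70.0 kcal/mol for the barrier in electronic energy above the minimum at the reactant end of the path at ωB97M-V/def2-TZVP//B3LYP-D3(BJ)/def2-SVP in the gas phase came out 8.7 kcal/mol too low.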